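Begin with what the drawings show. In `[CH:6]#[C:5]CC[Si](C)(C)C` and `[CH:6]#[C:5]CC(F)F` a terminal triple bond joins C5 and C6. C6 carries a hydrogen and C5 carries a methylene. That methylene holds the one group that is changed: (trimethylsilyl)methyl in one member, difluoromethyl in the other. Neither group stands on a reacting atom; each is one carbon removed from C5. The partner in both is `[Cl:9][C:1][Cl:4]`, and its carbene carbon C1 must form new bonds to C5 and to C6.

What can be inferred from that alone? The forecaster reasoned that the carbene would seek electrons from the triple bond. It reasoned that the silicon-bearing chain would push electron density toward C5 and C6, and that the two fluorines would pull density away. The forecaster expected the intervening methylene to weaken both effects. The forecaster expected the (trimethylsilyl)methyl member to have the lower barrier, by a gap of its own estimate.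

The level is ωB97M-V/def2-TZVP//B3LYP-D3(BJ)/def2-SVP in the gas phase and the energies are given in electronic energy, unless something else is named; a barrier is counted from the separated molecules. The blind forecast that the (trimethylsilyl)methyl member would have the lower barrier holds: the barrier in electronic energy above the separated molecules at ωB97M-V/def2-TZVP//B3LYP-D3(BJ)/def2-SVP in the gas phase for the (trimethylsilyl)methyl member, 2.6 kcal/mol, is lower than that for the difluoromethyl member, 3.7 kcal/mol. On the size of the gap, the blind forecast of 2.0 kcal/mol for the gap by which the (trimethylsilyl)methyl member would lie below the other, both barriers taken in electronic energy above the separated molecules at ωB97M-V/def2-TZVP//B3LYP-D3(BJ)/def2-SVP in the gas phase, came out 0.9 kcal/mol too large, which counts as a hit. Side by side, the barrier in electronic energy above the separated molecules at ωB97M-V/def2-TZVP//B3LYP-D3(BJ)/def2-SVP in the gas phase of the (trimethylsilyl)methyl member lies 1.1 kcal/mol below that of the difluoromethyl member.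

What has to be known next is where the bonds stand at each transition state. Charges are IAO charges and bond orders are Wiberg bond orders in the IAO basis, at B3LYP-D3(BJ)/def2-SVP. The transition state is early in both members. The changed group lies on the C5 side. The bond to ask about next is C1-C5, set beside C1-C6. C1-C6 at the transition state of the (trimethylsilyl)methyl member, 2.55 Å, is longer than C1-C5, 2.13 Å, and C1-C6 at the transition state of the difluoromethyl member, 2.56 Å, is longer than C1-C5, 2.10 Å. Do those distances settle how far each bond has come? For that the calculation has its own measure: C1-C5 and C1-C6 are about equally far along at the transition state of the (trimethylsilyl)methyl member, and at the transition state of the difluoromethyl member, C1-C5 and C1-C6 are about equally far along. Across the pair, the two members are about the same in the C1-C6 distance, the C1-C5 distance, the charge on C1 and the charge on C5, all at the transition state.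

Which charge sits on the terminal carbon? C6 carries -0.19 e on C6 at the transition state of the (trimethylsilyl)methyl member, against -0.17 e on C6 at the transition state of the difluoromethyl member.

Where does the step end? For the finished ring, the reaction energy in electronic energy between the separate, relaxed molecules of the two sides at ωB97M-V/def2-TZVP//B3LYP-D3(BJ)/def2-SVP in the gas phase for the difluoromethyl member, -66.3 kcal/mol, is higher than that for the (trimethylsilyl)methyl member, -67.5 kcal/mol.

One check remains: how far does the picture of the barriers hang on the method? With the geometry's functional, the barrier in electronic energy above the separated molecules at B3LYP-D3(BJ)/def2-SVP in the gas phase for the difluoromethyl member, -1.9 kcal/mol, and that for the (trimethylsilyl)methyl member, -2.4 kcal/mol, are about the same.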